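Notes on this pair, starting from the drawings. The reaction for the methoxymethyl member is `COC(=O)[N-:7][N+:8](C)=[CH2:6].COC[C:9]#[CH:5]>>COC[C:9]1=[CH:5][N:7](C(=O)OC)[N:8](C)[CH2:6]1`. In `[CH2:6]=[N+:8](C)[N-:7]C(=O)OC`, the methylene end C6 sits on N8, N8 also bears a methyl group, and N7 bears the ester group. The alkyne `[CH:5]#[C:9]COC` has only hydrogen on C5, while C9 carries the methoxymethyl group. The other member uses `[CH:5]#[C:9]C1CC1` as its alkyne, with a cyclopropyl group on C9 and nothing else altered. Two bonds form: C6-C9 and N7-C5. The product `COC[C:9]1=[CH:5][N:7](C(=O)OC)[N:8](C)[CH2:6]1` has a five-membered ring. The varied group therefore sits directly on C9, an atom that gains a bond.

From the structures, one would expect the cyclopropyl ring to conjugate with the triple bond as a weak donor. That donation should lift the alkyne's occupied frontier level and strengthen its interaction with the other molecule. It should also help carry the positive character developing on C9. The methoxymethyl group should act only as a weak inductive acceptor through its oxygen, one carbon removed from C9. The forecaster expected the cyclopropyl member to have the lower barrier, with a small gap between the two members.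

Unless the sentence names something else, read every energy as electronic energy at ωB97M-V/def2-TZVP on geometries from B3LYP-D3(BJ)/def2-SVP in the gas phase and every barrier as measured from the separated molecules. The blind forecast that the cyclopropyl member would have the lower barrier does not hold: the barrier in electronic energy above the separated molecules at ωB97M-V/def2-TZVP//B3LYP-D3(BJ)/def2-SVP in the gas phase for the cyclopropyl member, 8.1 kcal/mol, is higher than that for the methoxymethyl member, 4.9 kcal/mol. On the size of the gap, the blind forecast of 1.5 kcal/mol for the gap by which the cyclopropyl member would lie below the other, both barriers taken in electronic energy above the separated molecules at ωB97M-V/def2-TZVP//B3LYP-D3(BJ)/def2-SVP in the gas phase, came out 4.7 kcal/mol too large. Going from one alkyne to the other, the barrier in electronic energy above the separated molecules at ωB97M-V/def2-TZVP//B3LYP-D3(BJ)/def2-SVP in the gas phase of the cyclopropyl member lies 3.2 kcal/mol above that of the methoxymethyl member.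

Now the two transition states. The bond orders are of Wiberg's kind, in the IAO basis, at B3LYP-D3(BJ)/def2-SVP. The bond to look at now is C6-C9, which ends on the atom carrying the varied group. Then comes N7-C5, at the other end of the alkyne. At the transition state of the methoxymethyl member, C6-C9 and N7-C5 are about equally far along, and C6-C9 and N7-C5 are about equally far along at the transition state of the cyclopropyl member. Setting the two structures side by side, the two members are about the same in the C6-C9 distance, the N7-C5 distance, the mean share of their change in bond order that the two forming bonds have made and the synchronicity, all at the transition state. On position along the path, the transition state is early in both members.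

The step ends at the products, and in the calculation the reaction energy in electronic energy between the separate, relaxed molecules of the two sides at ωB97M-V/def2-TZVP//B3LYP-D3(BJ)/def2-SVP in the gas phase for the cyclopropyl member, -66.3 kcal/mol, is higher than that for the methoxymethyl member, -69.0 kcal/mol. One more look at the barriers, now from the geometry's own functional: the barrier in electronic energy above the separated molecules at B3LYP-D3(BJ)/def2-SVP in the gas phase for the methoxymethyl member, -0.6 kcal/mol, is lower than that for the cyclopropyl member, 3.3 kcal/mol.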